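`c1c(cc([c:8]([cH:2]1)-[n:5]1[c:12]([c:4]([C@H:9](c2ccccc2)n2cncc2)c[n:3]1)-[c:10]1[c:11](ccc[cH:6]1)[Cl:7])Cl)Cl`

The bond to watch is C12-C10, which ties a pyrazole ring to a chlorophenyl ring in this molecule: `c1c(cc([c:8]([cH:2]1)-[n:5]1[c:12]([c:4]([C@H:9](c2ccccc2)n2cncc2)c[n:3]1)-[c:10]1[c:11](ccc[cH:6]1)[Cl:7])Cl)Cl`. On the pyrazole side, C12 sits between N5 and C4. On the benzene side, C10 sits between C6 and C11. What happens here is a biaryl-type turn through the plane. Next to the axis, N5 bears an aryl ring, C4 bears a branched alkyl carbon, C11 bears a chlorine and C6 bears a hydrogen. Let me unpack those neighbours for my notes: the group on N5 is a dichlorophenyl ring attached through C8, and the carbon on C4 holds H9, a phenyl ring and an imidazole ring joined through nitrogen. That gives plenty of stuff around the axis, on both sides of the pyrazole. Behind both geometries and energies stands the neural network potential OrbMol v2. Before reading anything off, here is what the drawing leaves open. Which neighbours meet as the ring goes through? How far does the twist travel along the way? Which contacts get tightest at the crossing? Does the aryl group on N5 stay still? What does the trip cost, and where does it end up?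

Now the walk itself. At the transition state N5 faces C6 and C4 faces C11. In the form it leaves the twist about C12-C10 is about 65°, at the transition state 2°, in the form it reaches about 85°. The torsion N5-C12-C10-C11 measures 177° in the transition state. Where N5 passes C6, the nearest approach is C8···H6 at 2.09 Å. Where C4 passes C11, H9···Cl7 closes to 2.38 Å in the transition structure. C12-C10 is 1.47 Å in the form it leaves, 1.50 Å at the saddle and 1.48 Å in the form it reaches. C8-N5 turns as well on the way. Worth writing down where the energies come from as well. The potential aims to copy ωB97M-V with def2-TZVPD. Keep the reference point in mind for everything that comes next. Numbers mean gas-phase electronic energy, counted from the starting minimum. The passage carries a barrier of 21.9 kcal/mol. The path was traced from a single initial conformer. The end lies at 0.9 kcal/mol against the start, which counts as level. One last note on coverage, for when I come back to this page. The passage with N5 facing C11 was not computed.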